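`CC(=O)[CH:7]=[N+:8]=[N-:5].C[C:3](C=O)=[CH2:2]`

Five atoms make up the ring in which the bonds change: C7, N8 and N5 of `CC(=O)[CH:7]=[N+:8]=[N-:5]`, and C2 and C3 of `C[C:3](C=O)=[CH2:2]`. C7 bears an acetyl group and a hydrogen, and N5 is the terminal nitrogen. C3 bears a methyl group and a formyl group, and C2 is the methylene end.

Which bonds change? C7-C3 forms and N5-C2 forms, and the product is `CC(=O)[C@H:7]1[N:8]=[N:5][CH2:2][C@:3]1(C)C=O`. C7-N8 drops to a single bond, and C3-C2 drops to a single bond.

How high is the saddle point, and how does the answer depend on the way of quoting it? A convention is needed at this point: barriers are counted from the separated molecules; unless something else is named they are given in electronic energy, in the gas phase, at ωB97M-V/def2-TZVP//B3LYP-D3(BJ)/def2-SVP. In that convention the calculation gives a barrier of 19.1 kcal/mol in electronic energy above the separated molecules at ωB97M-V/def2-TZVP//B3LYP-D3(BJ)/def2-SVP in the gas phase.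

What does the zero-point energy do? With it the same saddle point has a barrier of 20.8 kcal/mol in electronic energy with zero-point energy above the separated molecules at ωB97M-V/def2-TZVP//B3LYP-D3(BJ)/def2-SVP in the gas phase.

And the thermal terms? The enthalpy version is a barrier of 19.9 kcal/mol in enthalpy above the separated molecules at ωB97M-V/def2-TZVP//B3LYP-D3(BJ)/def2-SVP in the gas phase.

How does the step to free energy change the number? The computed value is a barrier of 34.9 kcal/mol in free energy (harmonic, 1 atm) above the separated molecules at ωB97M-V/def2-TZVP//B3LYP-D3(BJ)/def2-SVP in the gas phase. For the size of this step, going from electronic energy to free energy (harmonic, 1 atm) at B3LYP-D3(BJ)/def2-SVP in the gas phase raises the barrier, counted from the separated molecules, by 15.8 kcal/mol.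

Does the handling of soft vibrations matter? In the treatment after Grimme, the entropy of each vibration lies between that of a harmonic oscillator and that of a free rotor, closer to the rotor the softer the vibration is, while zero-point energy and enthalpy stay harmonic. Treated this way, the step shows a barrier of 34.8 kcal/mol in free energy (low modes after Grimme, 1 atm) above the separated molecules at ωB97M-V/def2-TZVP//B3LYP-D3(BJ)/def2-SVP in the gas phase.

What of the standard state? Here the result is a barrier of 32.9 kcal/mol in free energy (low modes after Grimme, 1 M) above the separated molecules at ωB97M-V/def2-TZVP//B3LYP-D3(BJ)/def2-SVP in the gas phase.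

What do other levels say on the same geometries? Side by side, with the saddle point and the minima on both sides kept as optimised at B3LYP-D3(BJ)/def2-SVP, the barrier in electronic energy above the separated molecules in the gas phase comes to 13.8 kcal/mol at B3LYP-D3(BJ)/def2-SVP, 21.7 kcal/mol at B3LYP/6-31G(d), 15.3 kcal/mol at M06-2X/6-31G(d), 18.6 kcal/mol at ωB97X-D/6-311+G(d,p) and 19.1 kcal/mol at ωB97M-V/def2-TZVP. Two of the shifts may be singled out: set against B3LYP-D3(BJ)/def2-SVP, B3LYP/6-31G(d)//B3LYP-D3(BJ)/def2-SVP raises the barrier, counted from the separated molecules, by 7.9 kcal/mol, both in electronic energy in the gas phase, and set against B3LYP-D3(BJ)/def2-SVP, M06-2X/6-31G(d)//B3LYP-D3(BJ)/def2-SVP raises the barrier, counted from the separated molecules, by 1.5 kcal/mol, both in electronic energy in the gas phase. For the third, set against B3LYP-D3(BJ)/def2-SVP, ωB97X-D/6-311+G(d,p)//B3LYP-D3(BJ)/def2-SVP raises the barrier, counted from the separated molecules, by 4.9 kcal/mol, both in electronic energy in the gas phase.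

Does a continuum solvent move the barrier? For toluene in one model, going from the gas phase to a conductor-like polarizable continuum model of toluene at B3LYP-D3(BJ)/def2-SVP, in electronic energy, moves the barrier, counted from the separated molecules, by 0.5 kcal/mol, which counts as about the same. In the other toluene model, going from the gas phase to the SMD (solvation model based on density) continuum model of toluene at B3LYP-D3(BJ)/def2-SVP, in electronic energy, moves the barrier, counted from the separated molecules, by 0.4 kcal/mol, which counts as about the same. For acetonitrile, going from the gas phase to the SMD (solvation model based on density) continuum model of acetonitrile at B3LYP-D3(BJ)/def2-SVP, in electronic energy, moves the barrier, counted from the separated molecules, by 0.2 kcal/mol, which counts as about the same.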